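`c1csc([C:4]#[CH:1])c1.Cl[B:7](Cl)[Cl:5]>>Cl[B:7](Cl)/[C:4](c1cccs1)=[CH:1]\[Cl:5]`

`CC(C)[C:4]#[CH:1].Cl[B:7](Cl)[Cl:5]>>CC(C)/[C:4](=[CH:1]/[Cl:5])[B:7](Cl)Cl`

As drawn, from left to right, either reaction is a haloboration of an alkyne, boron and the halogen adding to one side over four centres.

Both reactions use the same reagent, boron trichloride, with boron B7 carrying three chlorines, one of them Cl5. The reacting unit is the same too: a terminal alkyne, with hydrogen on C1 and a carbon group on C4. In both reactions the new bonds are C4-B7 and C1-Cl5, and B7-Cl5 breaks, which moves Cl5 from boron to C1. The triple bond C4-C1 becomes a double bond. One group is changed, the one on C4. In the 2-thienyl member it is a 2-thienyl group. That group is a five-membered ring of four carbons and one sulfur, attached through the ring carbon next to sulfur. In the isopropyl member it is an isopropyl group, a carbon with two methyl groups and one hydrogen, attached through that carbon. Either group sits directly on C4, an atom that gains a bond, and next to C1. Each product is an alkene. C4 carries the changed group and a boron with its two remaining chlorines; C1 carries Cl5 and its hydrogen, and Cl5 and B7 are drawn on the same side of the double bond.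

The geometries come from the gas phase for both media; no lower barrier is named where the two lie within 1.0 kcal/mol; the numbers compared are electronic energies at B3LYP-D3(BJ)/def2-SVP; either member's barrier starts from the separated molecules. The barriers in the gas phase are 15.3 kcal/mol for the 2-thienyl member and 12.8 kcal/mol for the isopropyl member; the gap is 2.5 kcal/mol, and the lower barrier is the isopropyl member's. For the 2-thienyl member the barrier in a conductor-like polarizable continuum model of toluene is 13.7 kcal/mol, for the isopropyl member it is 11.1 kcal/mol; the gap is 2.6 kcal/mol, and the lower barrier is the isopropyl member's. From the gas phase to the conductor-like model of toluene the 2-thienyl member's barrier moves by -1.6 kcal/mol and the isopropyl member's by -1.7 kcal/mol; the gap between the two, counted as the isopropyl member's barrier less the 2-thienyl member's, changes from -2.5 kcal/mol to -2.6 kcal/mol, by 0.1 kcal/mol. Taking the counted pairs of the class together, 50 pairs of 59 reactions, the same change of medium moves a barrier by 1.9 kcal/mol in the median and a pair's gap by 0.2 kcal/mol, sizes without sign; eight of ten gaps move by 1.0 kcal/mol or less; of the 34 pairs whose gap is called in the gas phase, the order in the conductor-like model of toluene is the same in 32, the reverse in none and too close to call in 2; this pair is one of those counted. For a further pair of this class, the estimate of the gap in the conductor-like model of toluene is the gap in the gas phase, to within 1.0 kcal/mol in eight cases of ten; against a gap's 0.2 kcal/mol, a barrier's own median move is 1.9 kcal/mol: twice as much or more; these numbers are on the change of medium alone, not on how true the continuum model is. This pair's gap moves by 0.1 kcal/mol, within the allowance of 1.0 kcal/mol; the order of the two holds, with the isopropyl member the lower in the gas phase as in the conductor-like model of toluene.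

How often such an estimate holds was counted on some computed cases of the class; for further cases it may hold less often.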